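`CC(=O)[CH2:5][C@@H:2](C(F)(F)F)[O:9][CH:7]=[O:1]`

Let me read the drawing. C5 carries the acetyl group and the hydrogen H5. Next to it, C2 carries the trifluoromethyl group and the ester oxygen O9. O9 is joined to the formyl carbon C7, and C7 holds the carbonyl oxygen O1. I write the step down as drawn: `CC(=O)[CH2:5][C@@H:2](C(F)(F)F)[O:9][CH:7]=[O:1]>>CC(=O)/[CH:5]=[CH:2]\C(F)(F)F.[O:9]=[CH:7][OH:1]`. As drawn, from left to right, this step is an ester pyrolysis (syn elimination of an acid from a carboxylic or carbonic ester).

Now the bonds. H5-O1 forms. H5-C5 breaks. C2-O9 breaks. C5-C2 rises to a double bond, O9-C7 rises to a double bond, and C7-O1 drops to a single bond. I walk round the reacting atoms: H5, C5, C2, O9, C7, O1. At the transition state they form a ring of six atoms.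

What would one expect from these structures alone? The forecaster reasoned that the ketone next to C5 would make H5 easier to remove. It reasoned that this ketone should bring the barrier down. It expected the trifluoromethyl group on C2 to push the barrier up. The forecaster judged that the barrier should still end up below that of a simple ester. The forecaster reasoned that the hydrogen transfer would be the easier part, so H5-O1 should change before C2-O9. The forecaster pictured a central transition state. It expected a path in one stage through a single cyclic transition state.

Now I follow the path from the reactant end. Unless something else is named, barriers are counted from the minimum at the reactant end of the path and given in electronic energy, in the gas phase, at B3LYP-D3(BJ)/def2-SVP. Bond orders are Wiberg bond orders in the IAO basis and charges are IAO charges. I keep my eyes on three bonds: H5-O1, H5-C5 and C2-O9. 3% into the stretch of the path in which the bonds change, the electronic energy at B3LYP-D3(BJ)/def2-SVP in the gas phase stands at 15.5 kcal/mol above the minimum at the reactant end of the path; H5-O1 is 1.81 Å long (bond order 0.05), H5-C5 is 1.10 Å long (0.85), C2-O9 is 1.48 Å long (0.90).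

How high is the pass? The calculation gives a barrier of 49.7 kcal/mol at ωB97M-V/def2-TZVP//B3LYP-D3(BJ)/def2-SVP in the gas phase, in electronic energy, above the minimum at the reactant end of the path. Beside it stands a barrier of 46.3 kcal/mol at B3LYP-D3(BJ)/def2-SVP in the gas phase, in electronic energy, above the minimum at the reactant end of the path. The blind forecast of 38.0 kcal/mol for the barrier in electronic energy above the minimum at the reactant end of the path at B3LYP-D3(BJ)/def2-SVP in the gas phase proved 8.3 kcal/mol too low.

Where on the path does the transition state lie? 51% of the stretch of the path in which the bonds change lies before the transition state. What do H5-O1, H5-C5 and C2-O9 look like there? 51% into the stretch of the path in which the bonds change, the electronic energy at B3LYP-D3(BJ)/def2-SVP in the gas phase stands at 46.3 kcal/mol above the minimum at the reactant end of the path; H5-O1 is 1.15 Å long (bond order 0.51), H5-C5 is 1.50 Å long (0.31), C2-O9 is 1.77 Å long (0.52). I compare the bonds at that point. At the transition state, C2-O9 is less advanced than H5-O1, and at the transition state, C2-O9 is less advanced than H5-C5. The blind forecast that the transition state would be central does not hold: judged by how far the bond changes have come, the transition state is late.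

When does each of the three bonds reach the middle of its change? H5-O1 has made half of its change by 45% of the stretch of the path in which the bonds change; H5-C5 has made half of its change by 45% of that stretch; C2-O9 has made half of its change by 55% of that stretch. On the sequence, the blind forecast that H5-O1 would change before C2-O9 along the path has the numbers leaning in its favour: they put H5-O1 ahead, though not by enough on every measure for a firm call.

How many stages does the path run in? The forecast that the path would run in one stage holds: the path runs in one stage.

I return to H5-O1, H5-C5 and C2-O9 beyond the saddle point. 96% into the stretch of the path in which the bonds change, the electronic energy at B3LYP-D3(BJ)/def2-SVP in the gas phase stands at 34.2 kcal/mol above the minimum at the reactant end of the path; H5-O1 is 0.98 Å long (bond order 0.76), H5-C5 is 1.84 Å long (0.07), C2-O9 is 2.10 Å long (0.14). At 96% of that stretch the path is not yet at its end: the energy there lies 26.7 kcal/mol above the minimum at the product end of the path. For the whole step, the calculation finds a reaction energy of 7.5 kcal/mol at B3LYP-D3(BJ)/def2-SVP in the gas phase, in electronic energy, between the minima at the two ends of the path.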